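A push-pull alkene: that was the forecaster's first thought on seeing the methoxy group at one end of the double bond and the aldehyde at the other. I take the forecast through step by step before I let any number in.

The forecaster reasoned that the methoxy group would feed electron density into the double bond while the aldehyde would pull it out. It reasoned that the alkene should therefore be polarised, and that its appetite for electrons should be blunted. The forecaster judged that the chlorine on the four-carbon chain would neither help nor hurt the chain to any great degree. A tempered alkene and an only mildly nucleophilic chain, in an exo arrangement, should give a barrier that the forecaster expected to be neither trivial nor prohibitive.

Next, the geometry. The forecaster expected the two new bonds to differ in length. It reasoned that the carbon bearing the methoxy group, being beta to the carbonyl, should be the more electrophilic end in orbital terms, so the bond to it should be the tighter one. The bond to the carbon next to the aldehyde was expected to be the longer of the pair. The forecaster argued that the push-pull pattern would dampen reactivity, so the difference between the two lengths should stay moderate. With both contacts expected to be still beyond single-bond length, the forecaster concluded that the saddle point would be central.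

That is the forecast. Now I set up the structures for myself. I need names: partner A is `[CH2:6]=[CH:8][C:7](=[CH2:3])Cl`, which bears C3, C6, C7 and C8, and partner B is `CO/[CH:1]=[CH:5]/C=O`, which bears C1 and C5. I read the bonds off the drawing. C6-C1 forms. C3-C5 forms. That closes a six-membered ring in the product. Inside the chain, C8-C7 rises to a double bond. C6-C8 drops to a single bond. C7-C3 drops to a single bond. In the alkene, C1-C5 drops to a single bond. The chlorine stays on C7, the methoxy group on C1, the aldehyde on C5. The chain must be s-cis to reach both ends of the alkene, and the approach is exo. On how the path is shaped, the path has a single stage.

I start with the bond at the methoxy carbon. The optimised saddle point has C6-C1 measuring 2.05 Å at the transition state. On this distance, the forecast of 2.20 Å for C6-C1 is 0.15 Å longer than the calculated value and counts as a hit.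

I move to the other contact, at the carbon next to the aldehyde. Here the structure shows C3-C5 measuring 2.32 Å. The forecast of 2.35 Å for C3-C5 is 0.03 Å longer than the calculated value and counts as a hit.

Lengths are done. I want to know how much bonding sits in these contacts. A word on definitions: the bond orders are of Wiberg's kind, in the IAO basis and the charges are IAO charges, at B3LYP-D3(BJ)/def2-SVP. With that fixed, the bond order of C6-C1 at the transition state, 0.46, is larger than that of C3-C5, 0.34. Measured against the whole change, C6-C1 stands at 47% of its change in bond order at the transition state, and C3-C5 stands at 35% of its change in bond order. For the pair, on average the two forming bonds stand at 41% of their change in bond order. Where does that put the saddle point along the path? The blind forecast that the transition state would be central holds: the transition state is central.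

What remains is the height. I fix the convention once: energies are given in electronic energy with zero-point energy at ωB97M-V/def2-TZVP//B3LYP-D3(BJ)/def2-SVP in the gas phase, unless something else is named, and a barrier is counted from the separated molecules. I look at the end of the path before the top. The ring closure comes with a reaction energy of -34.6 kcal/mol in electronic energy with zero-point energy between the separate, relaxed molecules of the two sides at ωB97M-V/def2-TZVP//B3LYP-D3(BJ)/def2-SVP in the gas phase. Then the top itself. The computed climb is a barrier of 25.7 kcal/mol in electronic energy with zero-point energy above the separated molecules at ωB97M-V/def2-TZVP//B3LYP-D3(BJ)/def2-SVP in the gas phase. As for the height, the blind forecast of 24.0 kcal/mol for the barrier in electronic energy with zero-point energy above the separated molecules at ωB97M-V/def2-TZVP//B3LYP-D3(BJ)/def2-SVP in the gas phase lies 1.7 kcal/mol under the calculated value and counts as a hit.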